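A: The first structure is `C[C@]1(O)CCO1`, with labels `[CH3:4][C@@:10]1([OH:3])[O:1][CH2:9][CH2:8]1`. As drawn it is a ring of four atoms, O1, C9, C8 and C10, all joined by single bonds. C10 is the ring carbon that stands between O1 and C8. It carries two groups outside the ring: the hydroxyl group with O3 and the methyl group with C4. H4 is one of the hydrogens on C4.

B: We will lay two computed steps end to end. What is a label worth from one step to the next, and what has changed over the whole chain of steps?

A: Both questions have a set answer. Our convention, and no finding, settles which of several like atoms carries a label into the next step; apart from that an atom keeps its label through the whole chain. From the first structure to the last, by the labels: H4-C8 and O3-C9 are there at the end and were not at the start; C10-C8, C9-O1, C4-H4 and C10-O3 were there at the start and are not at the end.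

B: Which of these changes belongs to which step, and how high does each saddle point stand? Tell each step whole.

A: In step 1 C10-C8 and C9-O1 break. Both are ring bonds, and they share no atom, so the ring divides into two fragments of two ring atoms each. The other two ring bonds remain. C10-O1 rises to a double bond, and C9-C8 rises to a double bond.

B: What molecules does that give?

A: The products are `CC(=O)O` and `C=C`, with labels `[CH3:4][C:10]([OH:3])=[O:1]` and `[CH2:9]=[CH2:8]`. In acetic acid C10 holds the carbonyl oxygen O1, the hydroxyl oxygen O3 and the methyl carbon C4. Ethene consists of C9 and C8 with their hydrogens. The ring of the reactant is open, and neither product has a ring.

B: Does anything outside the ring change in this step, as drawn?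

A: The methyl group with C4 and the hydroxyl group with O3 sit on C10 on both sides of this step.

B: How do the reacting atoms look at the saddle point?

A: There the reacting atoms form a ring of four atoms. A word on the measures: the charges are IAO charges and the bond orders are of Wiberg's kind, in the IAO basis, at B3LYP-D3(BJ)/def2-SVP on the data set's geometries. The two breaking bonds show lengths of 2.01 Å for C10-C8 and 1.95 Å for C9-O1 at the saddle point of step 1. By bond order the picture has C10-C8 with a bond order of 0.41 and C9-O1 with a bond order of 0.38. The two bonds that remain show C9-C8 with a bond order of 1.29 and C10-O1 with a bond order of 1.21.

B: And how high is that saddle point?

A: Two notes stand before the number. All energies here are electronic energies, without zero-point or thermal corrections, at B3LYP-D3/TZVP in the gas phase; a barrier counts from the side before its step, each molecule optimised on its own. A trained classifier tied each saddle point to its reaction in the RGD1 data set, which reports no path followed from any of them at a DFT level; the energies, at B3LYP-D3/TZVP, are the set's own; bond orders and charges are ours, at B3LYP-D3(BJ)/def2-SVP on its geometries. The calculation finds a barrier of 47.8 kcal/mol for step 1. With it comes a reaction energy of -7.7 kcal/mol for step 1.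

B: Now the reactant side is two molecules, the acid and ethene. What changes between them?

A: In step 2 H4-C8 and O3-C9 form and C4-H4 and C10-O3 break. In the acid H4 sits on the methyl carbon C4, and O3 is the hydroxyl oxygen on C10. In the products the former H4 is bonded to C8, and O3 is bonded to C9. C9-C8 drops to a single bond, and C4-C10 rises to a double bond.

B: So the acid gives up the hydroxyl group and one methyl hydrogen, and ethene receives both. What stands on the product side?

A: The products are `C=C=O` and `CCO`, with labels `[O:1]=[C:10]=[CH2:4]` and `[CH3:8][CH2:9][OH:3]`. Ketene has O1, C10 and C4 in a row, with two double bonds at C10. Ethanol is the chain of C8, C9 and O3, with the former H4 on C8.

B: What ring do the reacting atoms form at this saddle point?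

A: They form a ring of six atoms: H4, C8, C9, O3, C10 and C4. The optimised structure has lengths of 1.18 Å for H4-C8 and 2.03 Å for O3-C9 and 1.88 Å for C4-H4 and 1.48 Å for C10-O3 at the saddle point of step 2.

B: Which of the two new bonds has come further by bond order, and which of the two breaking ones?

A: The forming bonds appear as H4-C8 with a bond order of 0.71 and O3-C9 with a bond order of 0.37. The breaking bonds appear as C4-H4 with a bond order of 0.18 and C10-O3 with a bond order of 0.81. The remaining two bonds of that ring show C4-C10 with a bond order of 1.34 and C9-C8 with a bond order of 1.27.

B: And the energies here?

A: Computed for it is a barrier of 59.0 kcal/mol for step 2. The other direction has a reverse barrier of 43.3 kcal/mol for step 2. Between the two sides stands a reaction energy of 15.6 kcal/mol for step 2.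

B: The last side is reached. May the two entries be read as one profile?

A: A caution comes before anything else. The numbers do not say that a molecule would take this road: the data set holds each step as an entry of its own, and the joining is ours: one entry's product side is the next entry's reactant side, and its energies in the two entries agree within 0.05 kcal/mol.

B: Then give me the numbers in two groups.

A: This group is about where the sides and saddle points stand on one common scale. The profile has the saddle point of step 1 lying 47.8 kcal/mol above the starting molecule. Next comes the products of step 1 lying 7.7 kcal/mol below the starting molecule. From the products of step 1 the way back is lower than the way on: 55.5 kcal/mol back over step 1's saddle point, 59.0 kcal/mol on over step 2's. The highest point of this chain is the saddle point of step 2, 51.3 kcal/mol above the starting molecule. The end of this chain lies 7.9 kcal/mol above the starting molecule.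

B: What remains is about the barriers themselves, and about how a barrier and a side make up a height.

A: Step 2 has the largest barrier, 59.0 kcal/mol, which is also the largest rise to any later saddle point: judged by electronic energy, it is the slowest step of this chain. Step 2's barrier, 59.0 kcal/mol, is counted from the products of step 1, which lie 7.7 kcal/mol below the starting molecule: so the saddle point of step 2 lies 51.3 kcal/mol above the starting molecule.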